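Look at what sits on the reacting atoms, and start with one drawn reaction: `O=C1CC[N+:3](=[CH2:6])[N-:8]1.COC[CH:9]=[CH2:2]>>COC[C@H:9]1[CH2:6][N:3]2CCC(=O)[N:8]2[CH2:2]1`. The dipole here is `[CH2:6]=[N+:3]1CCC(=O)[N-:8]1`. Its C6 is a bare methylene end, double-bonded to the positively charged N3. Its N8 carries the negative charge and is bonded to N3 and to the ring carbonyl carbon. The alkene is `[CH2:2]=[CH:9]COC`. Its C2 is a methylene end with no group on it, and its C9 bears the methoxymethyl group.

What has to happen? Two bonds form, C6-C9 and N8-C2. C6-N3 drops to a single bond, and C9-C2 drops to a single bond. The product is `COC[C@H:9]1[CH2:6][N:3]2CCC(=O)[N:8]2[CH2:2]1`, with two five-membered rings that share the nitrogen-nitrogen bond. In that product the group stands on C9, between C6 and C2.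

Now, what changes from member to member? The dipole is the same in all four, and C2 stays a bare methylene end. The difference lies in the group on C9. Here are the other three alkenes: `C=CC(=O)NC` for the methylcarbamoyl member, `C=CCC=C` for the allyl member and `C=CC1CC1` for the cyclopropyl member.

Read each group outward from C9. In the methoxymethyl member the atom on C9 is a methylene carbon, and the next atom out is an ether oxygen. In the allyl member the atom on C9 is again a methylene carbon, and the next atom out belongs to a second double bond. Those two make a pair, with a saturated link and then something different behind it. The cyclopropyl group is a three-membered ring, joined to the alkene through one of its ring carbons. The methylcarbamoyl member stands apart as drawn: the atom on C9 is a carbonyl carbon, which also carries a nitrogen bearing a methyl group. One single bond joins that carbonyl group to the double bond of the alkene. So every group stands directly on the alkene carbon that meets C6.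

What would you forecast from these drawings alone? The forecaster thought that the dipole would react fastest with an alkene carrying an electron-accepting, conjugating group. The forecaster reasoned that the methylcarbamoyl group alone would pull electron density out of the double bond, and it expected that member to have the lowest barrier by a clear margin. The forecaster argued that the bent bonds of the cyclopropyl group would interact with the alkene in a conjugation-like way, and it expected that member to come second. The methoxymethyl and allyl groups should act like simple alkyl groups that mildly raise the barrier. The second double bond of the allyl group was thought to offer only remote donation. The forecaster reasoned that the ether oxygen would offset some of the alkyl donation by inductive withdrawal, so methoxymethyl should sit a little below allyl.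

Time for numbers, and one convention goes ahead of them: unless the sentence names something else, read every energy as electronic energy at ωB97M-V/def2-TZVP on geometries from B3LYP-D3(BJ)/def2-SVP in the gas phase and every barrier as measured from the separated molecules. Each member's transition state is the exo one; the endo paths are not compared here. How high are the four barriers, then? The blind forecast that the barriers would rise in the order the methylcarbamoyl member, the cyclopropyl member, the methoxymethyl member and the allyl member does not hold: in rising order of the barrier in electronic energy above the separated molecules at ωB97M-V/def2-TZVP//B3LYP-D3(BJ)/def2-SVP in the gas phase: the methylcarbamoyl member, 6.7 kcal/mol; the methoxymethyl member, 8.5 kcal/mol; the allyl member, 10.8 kcal/mol, and the cyclopropyl member, 11.7 kcal/mol, about the same. The whole spread is a range of 5.0 kcal/mol between the lowest and the highest value of the barrier in electronic energy above the separated molecules at ωB97M-V/def2-TZVP//B3LYP-D3(BJ)/def2-SVP in the gas phase in the series.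

What else differs from member to member? Take one quantity at a time, and begin with the energy of the whole change, from the two molecules to the bicyclic product. In rising order of the reaction energy in electronic energy between the separate, relaxed molecules of the two sides at ωB97M-V/def2-TZVP//B3LYP-D3(BJ)/def2-SVP in the gas phase: the methoxymethyl member, -46.6 kcal/mol, and the methylcarbamoyl member, -46.0 kcal/mol, and the allyl member, -45.6 kcal/mol, about the same; the cyclopropyl member, -44.5 kcal/mol.

Now stay at the transition state and ask how far apart the reacting atoms still are. Take the carbon-carbon contact, between the methylene end of the dipole and the carbon that bears the group. In rising order of the length of C6-C9 at the transition state: the allyl member, 2.16 Å, and the cyclopropyl member, 2.16 Å, and the methoxymethyl member, 2.16 Å, about the same; the methylcarbamoyl member, 2.20 Å. And the nitrogen-carbon contact at the other end of the alkene? In rising order of the length of N8-C2 at the transition state: the methylcarbamoyl member, 2.15 Å; the cyclopropyl member, 2.24 Å, and the methoxymethyl member, 2.25 Å, and the allyl member, 2.26 Å, about the same.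

A distance is one way to follow a new bond, and bond order is another. For what comes now, bond orders are Wiberg bond orders in the IAO basis, at B3LYP-D3(BJ)/def2-SVP. How far has each new bond come, member by member? Begin with the alkene that has the carbonyl carbon on C9: C6-C9 has made 39% of its change in bond order at the transition state of the methylcarbamoyl member, and N8-C2 has made 36% of its change in bond order. Now the pair with the methylene link on C9. C6-C9 has made 40% of its change in bond order at the transition state of the methoxymethyl member, and N8-C2 has made 31% of its change in bond order. C6-C9 has made 40% of its change in bond order at the transition state of the allyl member, and N8-C2 has made 31% of its change in bond order. The three-membered ring remains. C6-C9 has made 41% of its change in bond order at the transition state of the cyclopropyl member, and N8-C2 has made 32% of its change in bond order.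

And where on the path does the saddle point sit? The transition state is early in all four members.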